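Start with what sits on the reacting atoms in `Cl[c:1]1o[cH:8][cH:3][cH:7]1.c1cc(C[CH:2]=[O:6])co1>>Cl[C@@:1]12O[C@@H:8]([CH:3]=[CH:7]1)[C@H:2](Cc1ccoc1)[O:6]2`. On the furan ring of the first partner, C1 carries the chlorine, and C8, the other carbon next to the ring oxygen, carries a hydrogen. In the second partner, C2 is the aldehyde carbon, doubly bonded to O6 and joined through a methylene group to a second furan ring. Which bonds must change? Two bonds form, C8-C2 and C1-O6. You can also read off the drawing that C2-O6 drops to a single bond, that C8-C3 and C7-C1 drop to single bonds, and that C3-C7 rises to a double bond.

The step drawn here, read from left to right, is a hetero-Diels-Alder reaction of a diene with a heterodienophile.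

What would you expect from the structures alone? The forecaster reasoned that the furan must surrender its ring stabilisation and that this should raise the barrier. The forecaster thought that a strong carbonyl pi bond on a modestly activated aldehyde would add to the cost. For the reaction energy, it reasoned that the lost ring stabilisation would nearly cancel the gain from turning two pi bonds into two sigma bonds.

Now for the numbers, and one convention to keep in mind: here the level is ωB97M-V/def2-TZVP//B3LYP-D3(BJ)/def2-SVP in the gas phase, energies are told in electronic energy and a barrier is measured from the separated molecules, save where something else is named. The calculation arrives at a barrier that comes to 24.3 kcal/mol above the separated molecules, in electronic energy at ωB97M-V/def2-TZVP//B3LYP-D3(BJ)/def2-SVP in the gas phase. Concerning the height of the saddle point, the blind forecast of 29.0 kcal/mol for the barrier in electronic energy above the separated molecules at ωB97M-V/def2-TZVP//B3LYP-D3(BJ)/def2-SVP in the gas phase proved 4.7 kcal/mol too high.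

Is that the only number you can call the barrier? Take the kinds of energy one at a time. Next in line stands a barrier that comes to 26.0 kcal/mol above the separated molecules, in electronic energy with zero-point energy at ωB97M-V/def2-TZVP//B3LYP-D3(BJ)/def2-SVP in the gas phase. Then comes a barrier that comes to 25.2 kcal/mol above the separated molecules, in enthalpy at ωB97M-V/def2-TZVP//B3LYP-D3(BJ)/def2-SVP in the gas phase. And free energy? Here you meet a barrier that comes to 39.8 kcal/mol above the separated molecules, in free energy (harmonic, 1 atm) at ωB97M-V/def2-TZVP//B3LYP-D3(BJ)/def2-SVP in the gas phase.

The treatment of low modes after Grimme places each vibration's entropy between that of a harmonic oscillator and that of a free rotor, closer to the rotor the softer the vibration, while zero-point energy and enthalpy stay harmonic. With that treatment you reach a barrier that comes to 40.5 kcal/mol above the separated molecules, in free energy (low modes after Grimme, 1 atm) at ωB97M-V/def2-TZVP//B3LYP-D3(BJ)/def2-SVP in the gas phase. The standard state is the remaining switch, and it brings a barrier that comes to 37.9 kcal/mol above the separated molecules, in free energy (harmonic, 1 M) at ωB97M-V/def2-TZVP//B3LYP-D3(BJ)/def2-SVP in the gas phase. Its partner with the low modes treated is a barrier that comes to 38.6 kcal/mol above the separated molecules, in free energy (low modes after Grimme, 1 M) at ωB97M-V/def2-TZVP//B3LYP-D3(BJ)/def2-SVP in the gas phase.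

From where do you count? So far the zero has been the separated molecules. The two partners also form a complex, and from that minimum the calculation reaches a barrier that comes to 28.0 kcal/mol above the complex of the two partners, in electronic energy at ωB97M-V/def2-TZVP//B3LYP-D3(BJ)/def2-SVP in the gas phase. The same zero gives a barrier that comes to 31.7 kcal/mol above the complex of the two partners, in free energy (low modes after Grimme, 1 atm) at ωB97M-V/def2-TZVP//B3LYP-D3(BJ)/def2-SVP in the gas phase.

Where does the step lead? The separated species show a reaction energy of -2.7 kcal/mol between the separate, relaxed molecules of the two sides, in electronic energy at ωB97M-V/def2-TZVP//B3LYP-D3(BJ)/def2-SVP in the gas phase. The path has a reaction energy of 3.2 kcal/mol between the minima at the two ends of the path, in electronic energy at ωB97M-V/def2-TZVP//B3LYP-D3(BJ)/def2-SVP in the gas phase. The geometry method gives a reaction energy of 9.9 kcal/mol between the minima at the two ends of the path, in electronic energy at B3LYP-D3(BJ)/def2-SVP in the gas phase. The blind forecast of -5.0 kcal/mol for the reaction energy in electronic energy between the separate, relaxed molecules of the two sides at ωB97M-V/def2-TZVP//B3LYP-D3(BJ)/def2-SVP in the gas phase proved 2.3 kcal/mol too low.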